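How high is the barrier of the step drawn here? `[Pd+:1](<-[P:4](C)(C)C)(<-[P:6](C)(C)C)[CH2:2][CH2:5]c1n2cc(ncc2nc1-c1ccc(cc1)F)C>>[PdH+:1]<-1(<-[CH2:2]=[CH:5]1c1n2cc(C)ncc2nc1-c1ccc(cc1)F)(<-[P:6](C)(C)C)<-[P:4](C)(C)C` The step is a beta-hydride elimination at cationic palladium. Arrows in the drawing mark atoms through which ligands lend electrons to the metal, and arrows from neighbouring carbons stand together for one side-on hold. The origin of both geometries and energies is OrbMol v2 (a neural network potential). In the drawing Pd1-H5 forms while C5-H5 breaks; C5 joins Pd1 as part of the bound alkene. The ligands on Pd1 at the start include two trimethylphosphine ligands. The chain on Pd1 runs from C2 to C5, and C5 carries a fused pair of nitrogen-bearing aromatic rings, with a methyl group on one ring and a fluorophenyl group on the other. At the start H5 and C5 are held by Pd1 in an agostic contact, which the drawing leaves out. The complex carries a single positive charge, and no counterion was included. At the start C2 stands across Pd1 from P6, at the end the former H5 from P4, and no rearranged form was calculated.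

A forecaster was given the drawing, the kind of step and a note on the starting form, and no number. The forecaster reasoned that the start was already an agostic cation, with the empty site on Pd1 filled and C5-H5 stretched, so H5 only had to slide onto Pd1 while C2 and C5 turned into a side-on alkene, which pointed to a small barrier. It then judged that two features raised this somewhat: H5 sat opposite P4, a strong donor, which left the product about level with the start or a little uphill, and the electron-rich phosphines blunted the pull of the metal on the hydride. It also weighed the substituted C5, which it mistakenly thought had to turn its large ring group into the coordination plane (in such an elimination that group points out of the plane), though it judged that the small phosphines limited that penalty. Against this, it held that the fused heteroaryl ring stabilised positive charge building at C5 and conjugated with the emerging double bond, which lowered the saddle point. From a step near level or mildly uphill it placed the saddle point mid-to-late, with Pd1-H5 almost a full hydride bond and C5-H5 well stretched.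

OrbMol v2 approximates ωB97M-V/def2-TZVPD, and a small network trained at this level on like steps corrected its electronic energies. Zero-point energy is left out of the electronic energies, while a hydrogen moves in this step. Energies are gas-phase electronic energy, measured from the first minimum, unless said otherwise. The step has a barrier that comes to 6.4 kcal/mol in electronic energy. The barrier rests on a single initial conformer. On the barrier in electronic energy the forecaster said 6.0 kcal/mol, which is 0.4 kcal/mol too low. End minus start is 0.2 kcal/mol in electronic energy, too little to call one the lower. Alongside it stands a free energy barrier of 6.1 kcal/mol at 298 K and one atmosphere (low modes treated after Grimme). The free energy of the step at 298 K comes to 0.1 kcal/mol. The thermal terms stem from the uncorrected potential. Pd1-C2 moves from 2.03 Å through 2.15 Å in the transition structure to 2.32 Å. In the first minimum Pd1-P4 is 2.25 Å, at the transition state 2.34 Å, in the second minimum 2.39 Å. At the transition state Pd1-P6 stands at 2.30 Å; it is 2.37 Å in the first minimum and 2.26 Å in the second minimum. Pd1-C5 is 2.36 Å in the first minimum and 2.29 Å in the transition state. At the saddle point C2-C5 reads 1.41 Å; it is 1.50 Å in the first minimum and 1.37 Å in the second minimum. C5-H5 is 1.18 Å in the first minimum and 1.71 Å in the transition state. On C5-H5 in the transition state the forecaster said 1.50 Å, which is 0.21 Å too short. Pd1-H5 is 1.58 Å at the saddle point and 1.56 Å in the second minimum. On Pd1-H5 in the transition state the forecaster gave 1.62 Å, which is 0.04 Å too long.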